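On the six-membered ring of `CC(=O)O[c:7]1nc[cH:4][n:5][n:6]1` the acetoxy group sits directly on C7, and C7 has N6 as one ring neighbour and an unnumbered ring nitrogen as the other. C4 carries a hydrogen, with N5 on one side and an unnumbered ring carbon on the other. N5 and N6 are bonded to each other, so the ring holds three nitrogens, two of them adjacent. The other reactant, `CS[C:1]#[CH:8]`, is an alkyne: C1 bears the methylthio group through sulfur, and C8 is the terminal carbon with its hydrogen. The step as drawn is `CC(=O)O[c:7]1nc[cH:4][n:5][n:6]1.CS[C:1]#[CH:8]>>CS[c:1]1[cH:4]cn[c:7](OC(C)=O)[cH:8]1.[N:5]#[N:6]`. Two bonds form, C7-C8 and C4-C1, and two break, C7-N6 and N5-C4. N5 and N6 leave as dinitrogen, `N#N`. The ring that remains is `CS[c:1]1[cH:4]cn[c:7](OC(C)=O)[cH:8]1`, six-membered with one nitrogen, and in it C8 stands between C7, which keeps the acetoxy group, and C1, which keeps the methylthio group.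

The step drawn here, read from left to right, is a Diels-Alder reaction of a triazine or pyridazine with an alkyne in which dinitrogen leaves in the same kinetic step. From the saddle point the path followed at this level leads down to the aromatic ring and dinitrogen and passes the bicyclic adduct's geometry without stopping at a minimum.

For all the energies that come, unless the sentence names something else, read every energy as electronic energy at B3LYP-D3(BJ)/def2-SVP in the gas phase and every barrier as measured from the complex of the two partners. For the bonds, by bond order is meant the Wiberg bond order in the IAO basis. The bonds to watch are the four from the drawing, C7-C8, C4-C1, C7-N6 and N5-C4: 2% of the way along the stretch of the path in which the bonds change, the electronic energy at B3LYP-D3(BJ)/def2-SVP in the gas phase lies 18.7 kcal/mol above the complex of the two partners; C7-C8 measures 2.49 Å (bond order 0.08), C4-C1 measures 2.53 Å (0.08), C7-N6 measures 1.34 Å (1.35), N5-C4 measures 1.34 Å (1.43).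

Where does the transition state lie? The transition state comes at 15% of the stretch of the path in which the bonds change. How high does the reaction have to climb to reach it? The saddle point carries a barrier of 27.1 kcal/mol above the complex of the two partners, in electronic energy at B3LYP-D3(BJ)/def2-SVP in the gas phase. Beside it stands a barrier of 28.5 kcal/mol above the complex of the two partners, in electronic energy at ωB97M-V/def2-TZVP//B3LYP-D3(BJ)/def2-SVP in the gas phase. How far have the four bonds moved by then? At the transition state the four forming and breaking bonds stand, on average, at 20% of their change in bond order; under 40% counts as early and over 60% as late, so it is early; the per cent of the stretch measures something else, the place on the way.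

Do C7-C8 and C4-C1 change together or one after the other? Along the path C4-C1 and C7-C8 change together. And C7-N6 and N5-C4? Along the path C7-N6 and N5-C4 change together. How do the two pairs stand against each other? Along the path C7-N6 lags behind C7-C8, and along the path C4-C1 changes before N5-C4. Where on the stretch does each pair reach its midpoint? C7-C8 is half changed at 25% of the stretch of the path in which the bonds change, and C7-N6 is half changed at 73% of that stretch. The path runs in two stages through a single transition state, with no minimum between them.

Now read C7-N6 and N5-C4 again, beside C7-C8 and C4-C1: 98% of the way along the stretch of the path in which the bonds change, the electronic energy at B3LYP-D3(BJ)/def2-SVP in the gas phase lies 60.5 kcal/mol below the complex of the two partners; C7-C8 measures 1.41 Å (bond order 1.29), C4-C1 measures 1.42 Å (1.30), C7-N6 measures 2.22 Å (0.10), N5-C4 measures 2.29 Å (0.10).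

The point at 98% of that stretch is not the path's end: its energy stands 36.7 kcal/mol above the minimum at the product end of the path. The step closes with a -97.2 kcal/mol reaction energy between the minima at the two ends of the path, in electronic energy at B3LYP-D3(BJ)/def2-SVP in the gas phase.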